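Take the ring of six atoms in which the bonds change, as drawn for the formyl member: `O=C[C:5]([CH:9]=[CH2:3])=[CH2:8].C1CC1[CH:7]=[S:6]>>O=C[C:5]1=[CH:9][CH2:3][C@@H:7](C2CC2)[S:6][CH2:8]1`. Four of its atoms, C3, C9, C5 and C8, come from the diene `[CH2:3]=[CH:9][C:5](=[CH2:8])C=O`; the other two, C7 and S6, come from the partner `[S:6]=[CH:7]C1CC1`. Two bonds form, C3-C7 and C8-S6. C3-C9 drops to a single bond, C5-C8 drops to a single bond and C7-S6 drops to a single bond, while C9-C5 rises to a double bond.

What has been changed? Only the group on C5: the formyl group of that diene gives way to the cyano group in `[CH2:3]=[CH:9][C:5](=[CH2:8])C#N`. C5 stands inside the ring and forms no new bond of its own. It is next to C8, which gains the bond to S6, and two bonds away from C3, which gains the bond to C7.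

Three things have to be known, then. Does the swap touch the barrier, and by how much? Does it touch the new bond at C8 and leave the one at C3 alone? Does it touch the place where the step ends?

Before any energy can be weighed, its terms have to be fixed: unless the sentence names something else, read every energy as electronic energy at ωB97M-V/def2-TZVP on geometries from B3LYP-D3(BJ)/def2-SVP in the gas phase and every barrier as measured from the separated molecules. For this pair the calculation finds that from the cyano member to the formyl member the barrier in electronic energy above the separated molecules at ωB97M-V/def2-TZVP//B3LYP-D3(BJ)/def2-SVP in the gas phase goes down by 1.4 kcal/mol, from 10.5 kcal/mol to 9.1 kcal/mol.

Where in the transition state does the swap show? A statement about how far a bond has come needs a measure: bond orders are Wiberg bond orders in the IAO basis, at B3LYP-D3(BJ)/def2-SVP. C8-S6 ends next to the varied group, and C3-C7 lies at the other end of the diene. Has either of them pulled away from the other in the cyano member? The reacting atoms of that member take an endo shape, and at the transition state of the cyano member, C8-S6 and C3-C7 are about equally far along. The same question goes to the formyl member. Its reacting atoms take an endo shape, and C8-S6 and C3-C7 are about equally far along at the transition state of the formyl member.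

Each member has now been read alone, and the comparison across the pair remains to be made. Do the shares of bond change differ between them, and how evenly do the bonds change? The two members are about the same in the mean share of their change in bond order that the two forming bonds have made, the share of its change in bond order that C3-C7 has made, the share of its change in bond order that C8-S6 has made and the synchronicity, all at the transition state. And where on the path does the saddle point stand? The transition state is early in both members.

The remaining question concerns the other end of the path, the product with its new ring. As computed, the reaction energy in electronic energy between the separate, relaxed molecules of the two sides at ωB97M-V/def2-TZVP//B3LYP-D3(BJ)/def2-SVP in the gas phase for the formyl member, -45.1 kcal/mol, is lower than that for the cyano member, -42.0 kcal/mol.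

A careful reader also wants to know how much the barrier comparison hangs on the method behind it. A second set of energies can stand beside the first: The barrier in electronic energy above the separated molecules at B3LYP-D3(BJ)/def2-SVP in the gas phase for the cyano member, 4.4 kcal/mol, is higher than that for the formyl member, 3.3 kcal/mol.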